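Student: Can you walk me through what happens when this diazo compound meets this alkyne?

Tutor: Gladly, and we start from the drawing, atom by atom. The reaction as drawn is `C=C[C:7](C(=O)OC)=[N+:6]=[N-:4].FC(F)[C:3]#[CH:5]>>C=C[C@:7]1(C(=O)OC)[N:6]=[N:4][C:3](C(F)F)=[CH:5]1`.

In the diazo compound, C7 carries a vinyl group and a methyl ester group, and it is bonded to N6, which in turn is bonded to the terminal N4. N6 bears the formal positive charge and N4 the formal negative charge. In the alkyne, C3 carries the difluoromethyl group, while C5 is the terminal carbon and carries one hydrogen. On the right of the arrow, C7 is a ring carbon that still holds the vinyl and ester groups, and the ring has five atoms: C7, N6, N4, C3 and C5. The difluoromethyl group stays on C3, and the hydrogen stays on C5. Two bonds form, C7-C5 and N4-C3. C7-N6 is drawn double on the left and single on the right, and C5-C3 is drawn triple on the left and double on the right.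

As drawn, from left to right, this step is a 1,3-dipolar cycloaddition of a diazo compound to an alkyne.

Along the path the bonds change in one stage.

To follow the path we need two conventions. The setting, unless another is named: electronic energy, B3LYP-D3(BJ)/def2-SVP, the gas phase, with a barrier measured from the complex of the two partners. Bond orders are Wiberg bond orders in the IAO basis.

Watch C7 against C5 and N4 against C3: 24% into the stretch of the path in which the bonds change, the electronic energy at B3LYP-D3(BJ)/def2-SVP in the gas phase stands at 17.7 kcal/mol above the complex of the two partners; C7-C5 is 2.35 Å long (bond order 0.18), N4-C3 is 2.32 Å long (0.17).

Where does the transition state lie? The transition state lies at 36% of the stretch of the path in which the bonds change. The climb to the saddle point where C7 meets C5 and N4 meets C3 comes out as a barrier of 19.3 kcal/mol above the complex of the two partners, in electronic energy at B3LYP-D3(BJ)/def2-SVP in the gas phase. Beside it stands a barrier of 20.9 kcal/mol above the complex of the two partners, in electronic energy at ωB97M-V/def2-TZVP//B3LYP-D3(BJ)/def2-SVP in the gas phase.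

How far have the bond changes come at that transition state? Judged by how far the bond changes have come at the transition state, 29% on average (under 40% early, over 60% late), the transition state is early; the per cent of the stretch says where it lies on the way, which is another measure.

Now return to C7-C5 and N4-C3, the two bonds that form on the way to the ring: 98% into the stretch of the path in which the bonds change, the electronic energy at B3LYP-D3(BJ)/def2-SVP in the gas phase stands at 24.7 kcal/mol below the complex of the two partners; C7-C5 is 1.57 Å long (bond order 0.95), N4-C3 is 1.52 Å long (1.00).

The path goes on beyond the point at 98% of that stretch: the energy there is still 10.9 kcal/mol above the minimum at the product end of the path. The calculation gives a -35.6 kcal/mol reaction energy between the minima at the two ends of the path, in electronic energy at B3LYP-D3(BJ)/def2-SVP in the gas phase.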